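`CC[C:4]#[N+:9][CH-:1]/[C:2](C)=[N:3]/c1ccco1`

A: How much does the group on N3 alter the barrier of this reaction, and what else alters along with it?

B: Show me the reaction before anything else.

A: Here is the 2-furyl member with its atoms labelled: `CC[C:4]#[N+:9][CH-:1]/[C:2](C)=[N:3]/c1ccco1>>CC[c:4]1[n:9][cH:1][c:2](C)[n:3]1-c1ccco1`. Without labels, the open chain is `CCC#[N+][CH-]/C(C)=N/c1ccco1` and the product is `CCc1ncc(C)n1-c1ccco1`.

B: Walk me along the chain.

A: C4 carries the ethyl group and is triply bonded to N9, which bears a formal plus charge. N9 is joined to C1, which is drawn with a formal minus charge. C1 is joined to C2, and C2 carries a methyl group and a double bond to N3. The varied group stands on N3.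

B: Which bonds change as drawn?

A: One bond forms, C4-N3, and none breaks. The two ends of the chain meet, and the new five-membered ring holds two nitrogen atoms. The drawing of the product has no formal charges left. Written with localised double bonds, the product has C1-C2 rising to a double bond, C4-N9 dropping to a double bond and C2-N3 dropping to a single bond.

B: What differs across the nine members?

A: Only the group on N3. The ethyl group, the methyl group and the atoms of the chain stay the same in all of them. The varied group is bonded directly to one of the two atoms of the new bond, and it stands outside the new ring.

B: Sort them by what is drawn.

A: The 2-furyl member has a five-membered ring on N3, with its oxygen next to the attachment carbon. The 4-chlorophenyl, 4-bromophenyl and 4-fluorophenyl members each carry one halogen, opposite the attachment carbon. The 3-cyanophenyl and 4-cyanophenyl members carry a cyano group at two different places on the ring. The 3,5-difluorophenyl member carries two fluorine atoms. The 3-pyridyl and 4-pyridyl members have a nitrogen atom inside the six-membered ring itself.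

B: That leaves three open questions. How high is the climb for each group? Does the reaction energy differ from group to group? Do the two atoms of the new bond carry different charges from member to member?

A: Start with the climb. Energies come with one convention: here the level is ωB97M-V/def2-TZVP//B3LYP-D3(BJ)/def2-SVP in the gas phase, energies are told in electronic energy and a barrier is measured from the minimum at the reactant end of the path, save where something else is named. For the nine chains, in rising order of the barrier in electronic energy above the minimum at the reactant end of the path at ωB97M-V/def2-TZVP//B3LYP-D3(BJ)/def2-SVP in the gas phase: the 2-furyl member, 0.4 kcal/mol, and the 3,5-difluorophenyl member, 0.7 kcal/mol, and the 3-pyridyl member, 0.7 kcal/mol, and the 4-bromophenyl member, 0.7 kcal/mol, and the 4-chlorophenyl member, 0.7 kcal/mol, and the 4-cyanophenyl member, 0.7 kcal/mol, and the 4-fluorophenyl member, 0.7 kcal/mol, and the 3-cyanophenyl member, 0.8 kcal/mol, and the 4-pyridyl member, 0.8 kcal/mol, about the same.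

B: What spread is that?

A: Those values span a range of 0.4 kcal/mol between the lowest and the highest value of the barrier in electronic energy above the minimum at the reactant end of the path at ωB97M-V/def2-TZVP//B3LYP-D3(BJ)/def2-SVP in the gas phase in the series. Beside it stands a range of 0.3 kcal/mol between the lowest and the highest value of the barrier in electronic energy above the minimum at the reactant end of the path at B3LYP-D3(BJ)/def2-SVP in the gas phase in the series. That second set of barriers includes a barrier of 1.4 kcal/mol in electronic energy above the minimum at the reactant end of the path at B3LYP-D3(BJ)/def2-SVP in the gas phase for the 2-furyl member. It also includes a barrier of 1.1 kcal/mol in electronic energy above the minimum at the reactant end of the path at B3LYP-D3(BJ)/def2-SVP in the gas phase for the 3-cyanophenyl member.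

B: Where on the path does the saddle point lie?

A: Bond orders are Wiberg bond orders in the IAO basis and charges are IAO charges, at B3LYP-D3(BJ)/def2-SVP. Along the path, the transition state is early in all nine members.

B: Now the reaction energy, group by group. Take the chains with one halogen.

A: Those three give a reaction energy of -62.8 kcal/mol in electronic energy between the minima at the two ends of the path at ωB97M-V/def2-TZVP//B3LYP-D3(BJ)/def2-SVP in the gas phase for the 4-chlorophenyl member, a reaction energy of -62.3 kcal/mol in electronic energy between the minima at the two ends of the path at ωB97M-V/def2-TZVP//B3LYP-D3(BJ)/def2-SVP in the gas phase for the 4-bromophenyl member and a reaction energy of -63.2 kcal/mol in electronic energy between the minima at the two ends of the path at ωB97M-V/def2-TZVP//B3LYP-D3(BJ)/def2-SVP in the gas phase for the 4-fluorophenyl member.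

B: And the pair with a cyano group?

A: The calculation has a reaction energy of -60.9 kcal/mol in electronic energy between the minima at the two ends of the path at ωB97M-V/def2-TZVP//B3LYP-D3(BJ)/def2-SVP in the gas phase for the 3-cyanophenyl member, and beside it a reaction energy of -60.1 kcal/mol in electronic energy between the minima at the two ends of the path at ωB97M-V/def2-TZVP//B3LYP-D3(BJ)/def2-SVP in the gas phase for the 4-cyanophenyl member.

B: What about a nitrogen atom inside the ring on N3?

A: That pair comes out with a reaction energy of -61.8 kcal/mol in electronic energy between the minima at the two ends of the path at ωB97M-V/def2-TZVP//B3LYP-D3(BJ)/def2-SVP in the gas phase for the 3-pyridyl member and a reaction energy of -60.7 kcal/mol in electronic energy between the minima at the two ends of the path at ωB97M-V/def2-TZVP//B3LYP-D3(BJ)/def2-SVP in the gas phase for the 4-pyridyl member.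

B: Two members remain.

A: Those two are a reaction energy of -60.8 kcal/mol in electronic energy between the minima at the two ends of the path at ωB97M-V/def2-TZVP//B3LYP-D3(BJ)/def2-SVP in the gas phase for the 2-furyl member and a reaction energy of -60.7 kcal/mol in electronic energy between the minima at the two ends of the path at ωB97M-V/def2-TZVP//B3LYP-D3(BJ)/def2-SVP in the gas phase for the 3,5-difluorophenyl member.

B: Last quantity: what charges do the two atoms of the new bond hold at the saddle point? Begin with the five-membered ring on N3.

A: The pair of atoms carries a charge of 0.11 e on C4 at the transition state of the 2-furyl member and a charge of -0.33 e on N3.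

B: Now one chain with a halogen.

A: Here the same pair holds a charge of 0.10 e on C4 at the transition state of the 4-chlorophenyl member and a charge of -0.33 e on N3.

B: And one with a cyano group?

A: That chain has a charge of 0.12 e on C4 at the transition state of the 4-cyanophenyl member and a charge of -0.34 e on N3.

B: Finish with a nitrogen atom inside the ring.

A: The calculation assigns a charge of 0.12 e on C4 at the transition state of the 4-pyridyl member and a charge of -0.34 e on N3.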